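The forecaster thought at once of a backside displacement, and it reasoned that the terminal nitrogen of the anion would approach the benzylic carbon from the side opposite the bromine. The forecaster judged the nucleophile to be soft and moderately strong and the leaving group to be good, so the climb should stay moderate. It reasoned that the ring would conjugate with the p orbital developing at the benzylic carbon and would stabilise the saddle point. The forecaster argued that the para cyano group would make that carbon somewhat keener for an anion and would take the barrier a bit under that of the parent bromide. It thought, on the other side, that a polar continuum would stabilise the small localised anion better than the charge-spread saddle point, which should push the barrier up again. For the geometry the forecaster pictured a fairly symmetric saddle point. It reasoned that both partial bonds would be stretched by like fractions of their full lengths, and that the contact to nitrogen should be the shorter one because nitrogen is the smaller atom.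

Now let us put the structures on the board and walk through them ourselves. The whole change is `[N-:2]=[N+:9]=[N-:1].N#Cc1ccc([CH2:8][Br:5])cc1>>N#Cc1ccc([CH2:8][N:2]=[N+:9]=[N-:1])cc1.[Br-:5]`. For names, partner A is `[N-:2]=[N+:9]=[N-:1]`, which bears N1, N2 and N9, and partner B is `N#Cc1ccc([CH2:8][Br:5])cc1`, which bears Br5 and C8. From the drawing we read that N2-C8 forms and C8-Br5 breaks, and that the charge written on the triatomic anion ends on the bromide. The cyano group sits across the ring from C8 and is drawn the same on both sides.

We start with the geometry of the saddle point. On the nitrogen side the optimised structure has N2-C8 measuring 2.33 Å at the transition state, against N2-C8 measuring 1.49 Å at the product end of the path. The blind forecast of 2.15 Å for N2-C8 at the transition state is 0.18 Å shorter than the calculated value. Turning to the leaving group, we find C8-Br5 measuring 2.01 Å at the reactant end of the path and then C8-Br5 measuring 2.52 Å at the transition state. For this distance, the forecast of 2.45 Å for C8-Br5 is 0.07 Å shorter than the calculated value and counts as a hit. The three atoms on the axis make an angle N2-C8-Br5 of 165° at the transition state.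

Lengths of two different kinds of bond are awkward to set side by side, and we want a common scale; by bond order is meant the Wiberg bond order in the IAO basis, by charge the IAO charge, at B3LYP-D3(BJ)/ma-def2-SVP (with p functions on hydrogen). On that scale, N2-C8 has covered 23% of the way to its product bond order at the transition state, while C8-Br5 has covered 52% of the way to its product bond order. In the calculation, the two forming and breaking bonds have made 37% of their change in bond order on average. On the place of the saddle point along the path, the blind forecast that the transition state would be central does not hold: the transition state is early. The charges tell where the electrons sit: bromine carries a charge of -0.14 e on Br5 at the reactant end of the path and a charge of -0.61 e on Br5 at the transition state. Nitrogen goes from a charge of -0.64 e on N2 at the reactant end of the path to a charge of -0.52 e on N2 at the transition state.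

What remains is the height of the climb. A word on conventions: what follows is electronic energy at ωB97M-V/def2-TZVP on geometries from B3LYP-D3(BJ)/ma-def2-SVP (with p functions on hydrogen) in a conductor-like polarizable continuum model of acetonitrile wherever nothing else is named, with each barrier counted from the separated molecules; the geometries were optimised in that medium too. We can split the cost at the level of the geometries, where the 0.2 kcal/mol of electronic energy to distort partner A, the 14.3 kcal/mol of electronic energy to distort partner B and the electronic interaction energy of -9.4 kcal/mol between them add up to the barrier of 5.1 kcal/mol in electronic energy above the separated molecules at B3LYP-D3(BJ)/ma-def2-SVP (with p functions on hydrogen) in a conductor-like polarizable continuum model of acetonitrile. With the single-point energy on top, the computed path shows a barrier of 10.5 kcal/mol in electronic energy above the separated molecules at ωB97M-V/def2-TZVP//B3LYP-D3(BJ)/ma-def2-SVP (with p functions on hydrogen) in a conductor-like polarizable continuum model of acetonitrile. Set against that value, the blind forecast of 14.0 kcal/mol for the barrier in electronic energy above the separated molecules at ωB97M-V/def2-TZVP//B3LYP-D3(BJ)/ma-def2-SVP (with p functions on hydrogen) in a conductor-like polarizable continuum model of acetonitrile lies 3.5 kcal/mol over the calculated value.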